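`C1C[C:3]([CH3:7])=[C:6]([C:5](C2CC2)=[O:1])C1>>C1C[C:3](=[CH2:7])/[C:6](=[C:5](/C2CC2)[OH:1])C1`

`Clc1ccc([C:5]([C:6]2=[C:3]([CH3:7])CCC2)=[O:1])cc1>>Clc1ccc(/[C:5](=[C:6]2\CCC[C:3]2=[CH2:7])[OH:1])cc1`

Each of the two reactions drawn here, read from left to right, is a [1,5] sigmatropic shift of hydrogen from a methyl group, cis to the carbonyl group, to the oxygen of an enone or enal, giving a dienol.

Both the cyclopropyl member and the 4-chlorophenyl member start from a cyclopentene ring whose double bond is C3-C6. C3 carries a methyl group, C7, and one of its hydrogens is named H7. C6 carries a carbonyl group, with C5 as its carbon and O1 as its oxygen, and C7, C3, C6, C5 and O1 form an unbroken chain of bonded atoms. In both reactions H7-C7 breaks and H7-O1 forms. Along the chain, C7-C3 rises to a double bond, C3-C6 drops to a single bond, C6-C5 rises to a double bond, and C5-O1 drops to a single bond. The one change from member to member is the group on C5: a cyclopropyl ring in the cyclopropyl member, and in the 4-chlorophenyl member a benzene ring attached through the carbon opposite its chlorine. C5 is itself an atom of the chain; its bonds to C6 and O1 change order, and it neither gains nor loses a neighbour. No bond inside the varied group forms or breaks. Each product is a dienol: the five-membered ring stays intact, C7 is a methylene end on C3, and C5, doubly bonded to the ring atom C6, bears a hydroxyl group and the varied group.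

The geometries come from B3LYP-D3(BJ)/def2-SVP for both kinds of energy, the harmonic frequencies from the same level; a gap is called only where it is larger than 1.0 kcal/mol; a barrier means, for both members, the height above the reactant at its lowest located minimum; the barriers are given at B3LYP-D3(BJ)/def2-SVP, in the gas phase, all of them; the free energies are for 298.15 K, each molecule taken as an ideal gas at 1 atm. The cyclopropyl member's barrier stands at 29.6 kcal/mol and the 4-chlorophenyl member's at 28.2 kcal/mol in electronic energy; the gap is 1.4 kcal/mol, and the lower barrier is the 4-chlorophenyl member's. The barriers in free energy are 28.2 kcal/mol for the cyclopropyl member and 26.5 kcal/mol for the 4-chlorophenyl member; the gap is 1.7 kcal/mol, and the lower barrier is the 4-chlorophenyl member's. The cyclopropyl member's barrier moves by -1.4 kcal/mol from electronic energy to free energy, the 4-chlorophenyl member's by -1.7 kcal/mol; the gap, the 4-chlorophenyl member's barrier less the cyclopropyl member's, goes from -1.4 kcal/mol to -1.7 kcal/mol: a move of 0.3 kcal/mol. With 199 pairs of 138 reactions of this class counted, a barrier's move has a median size of 1.6 kcal/mol, a gap's move one of 0.2 kcal/mol, and eight of ten gaps move by no more than 0.4 kcal/mol; 77 of the pairs have a gap that is called in electronic energy: in free energy the order is kept in 66 of these, turned round in none and too close to call in 11; this pair is one of those counted. As for a further pair of this class, take the gap in electronic energy as the estimate of the gap in free energy, usually to within 0.4 kcal/mol; against a gap's 0.2 kcal/mol, a barrier's own median move is 1.6 kcal/mol: twice as much or more; how true the harmonic treatment is lies outside these numbers. The gap of this pair moves by 0.3 kcal/mol, which lies within the 0.4 kcal/mol that covers eight cases of ten; the 4-chlorophenyl member has the lower barrier in electronic energy and in free energy alike: the order holds.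

How often such an estimate holds was counted on some computed cases of the class; for further cases it may hold less often.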